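The groups at the reacting atoms can be read straight off the drawing: `CC(=O)OC[C:2](=[S:3])[O:1][c:4]1ccccc1>>CC(=O)OC[C:2]([S:3][c:4]1ccccc1)=[O:1]`. As drawn, from left to right, this step is a 1,3 shift of an aryl group from oxygen to sulfur in O-aryl thiono compounds. The reactant is a thiono ester. Its thiocarbonyl carbon, C2, carries three groups: S3 through a double bond, O1 through a single bond, and a methylene group. That methylene group bears an acetoxy group, an ester of its own, which stands next to C2 but apart from the reacting atoms. S3 has C2 as its only neighbour in the reactant. O1 links C2 to the phenyl ring through C4, the ring carbon that carries it, and the ring has no other substituent. C4 has two ring carbons as neighbours and bears no hydrogen. The C4-O1 bond breaks and the C4-S3 bond forms, which hands the phenyl ring over to S3. O1-C2 rises to a double bond and C2-S3 drops to a single bond, leaving a thioester with its carbonyl at C2. The geometries come from B3LYP-D3(BJ)/def2-SVP; the barriers, electronic energies in the gas phase, count from the reactant at its lowest located minimum. This step's barrier is 42.9 kcal/mol at B3LYP-D3(BJ)/def2-SVP and 44.5 kcal/mol at ωB97M-V/def2-TZVP: it moves by +1.6 kcal/mol. The median move among 253 steps of its class computed alike is +1.6 kcal/mol; eight of ten are found in the span from +1.0 kcal/mol to +2.2 kcal/mol: this step lies inside that span. For a next step of this class computed alike, add the class's median to its barrier at B3LYP-D3(BJ)/def2-SVP and allow 0.6 kcal/mol either way for the barrier at ωB97M-V/def2-TZVP: in eight of ten cases or more a counted step stayed within the allowance. If nothing is added, this step's barrier at B3LYP-D3(BJ)/def2-SVP is 1.6 kcal/mol off the one at ωB97M-V/def2-TZVP; the class's median added gives a sum of 44.5 kcal/mol, 0.0 kcal/mol away: within the allowance. This step belongs to the 253 steps counted.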